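Study notes, starting with the groups around the reacting atoms, straight from the drawing: `C[C:5]1=[C:3](c2cccc([N+](=O)[O-])c2)[CH2:6][CH:4]=[CH:9][CH2:1]1>>C[c:5]1[c:3](-c2cccc([N+](=O)[O-])c2)[cH:6][cH:4][cH:9][cH:1]1.[H][H]`. The step drawn here, read from left to right, is a loss of dihydrogen from a cyclohexa-1,4-diene to an arene.

The reacting carbons are C6 and C1, the two methylene carbons of the six-membered ring of `C[C:5]1=[C:3](c2cccc([N+](=O)[O-])c2)[CH2:6][CH:4]=[CH:9][CH2:1]1`, and they are para to each other. Each carries two hydrogens as drawn; H6 is the one that leaves C6, and H1 is the one that leaves C1. C6 has C3 and C4 as ring neighbours, and C1 has C5 and C9. C3 carries a phenyl ring with a nitro group in the meta position, and C5 carries a methyl group. These two substituted carbons are the ends of the ring double bond C3-C5. The other ring double bond, C9-C4, has one hydrogen on each of its carbons.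

Two bonds break in this step, H6-C6 and C1-H1, and one forms, H6-H1, which makes `[H][H]`. C6 and C1 each end with one hydrogen in the arene `C[c:5]1[cH:1][cH:9][cH:4][cH:6][c:3]1-c1cccc([N+](=O)[O-])c1`. C6-C3, C6-C4, C5-C1 and C1-C9 are drawn as single bonds in the diene, and each gains double-bond character in the arene. C3-C5 and C9-C4 start as drawn double bonds and end as ring bonds of the arene.

Nothing was optimised in a solvent model: the gas-phase geometries are kept, and the energy in such a model is computed on them as they are; the barriers told here are electronic energies, all at B3LYP-D3(BJ)/def2-SVP; barriers are heights above the reactant at its lowest located minimum. In the gas phase this step's barrier is 45.3 kcal/mol; in a conductor-like polarizable continuum model of acetonitrile it is 44.9 kcal/mol, and the shift is -0.4 kcal/mol. Looking at all 117 counted steps of this class, this change of medium moves the barrier by -0.3 kcal/mol in the median; -0.5 kcal/mol to -0.1 kcal/mol covers eight of ten steps; this step belongs to those counted and lies within that span. For a further step that belongs to this class, the class's rule gives that step's barrier in the conductor-like model of acetonitrile as the one in the gas phase less 0.3 kcal/mol; the margin on that is 0.2 kcal/mol (so far does the span reach from its median); what the margin covers is the shift's spread among the counted steps, not a model's error; the margin of this class is larger than half of its median shift (0.2 kcal/mol against 0.3 kcal/mol): in eight of ten counted steps the barrier shifts the same way, by -0.5 kcal/mol at one end and -0.1 kcal/mol at the other. With this step's own numbers the rule reads 45.3 kcal/mol less 0.3 kcal/mol, or 45.0 kcal/mol, and the calculation in the conductor-like model of acetonitrile has 44.9 kcal/mol; the gap, 0.1 kcal/mol, lies inside the margin; with nothing taken off the gap would be 0.4 kcal/mol.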